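`C=C[N:3]=[N+:6]=[N-:9].FC(F)(F)C[C:4]#[CH:2]>>C=C[n:3]1[n:6][n:9][cH:2][c:4]1CC(F)(F)F`

`C=C[N:3]=[N+:6]=[N-:9].CC(C)OC[C:4]#[CH:2]>>C=C[n:3]1[n:6][n:9][cH:2][c:4]1COC(C)C`

Read from left to right, both reactions drawn here are of one class: each is a 1,3-dipolar cycloaddition of an azide to an alkyne.

The single change between the two structures lies in the alkyne: the trifluoromethyl member carries a trifluoromethyl group where the isopropoxy member carries an isopropoxy group, bound through its oxygen. The azide is the same in both reactions, a chain of three nitrogen atoms, N3, N6 and N9, with a vinyl group on N3, a formal positive charge on N6 and a formal negative charge on N9. Each alkyne is terminal: C2 bears a hydrogen and C4 bears a methylene group. The changed group stands on that methylene carbon. It sits on no reacting atom but on a neighbour of one: the methylene carbon is the neighbour of C4, and the changed group lies one atom further off. In both reactions two bonds form, N3-C4 and N9-C2, and no bond is drawn as breaking. C4-C2, a triple bond in the alkyne, and N6-N9 remain as bonds of the new ring. Each product is a five-membered triazole ring of N3, N6, N9, C2 and C4, with the vinyl group on N3 and the hydrogen on C2. The methylene group on C4 carries the trifluoromethyl group in the product of the trifluoromethyl member and the isopropoxy group in that of the isopropoxy member.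

Electronic energy and the gas phase apply to every barrier here; each structure is the one optimised at B3LYP-D3(BJ)/def2-SVP, whatever the level of its energy; for either member a barrier is the height above the separated molecules; which barrier is the lower is said only for gaps over 1.0 kcal/mol.

At B3LYP/def2-SVP the barrier is 19.1 kcal/mol for the trifluoromethyl member and 17.9 kcal/mol for the isopropoxy member; the isopropoxy member's is the lower by 1.2 kcal/mol.

For the trifluoromethyl member the barrier at B3LYP-D3(BJ)/def2-SVP is 13.9 kcal/mol, for the isopropoxy member it is 10.4 kcal/mol: the isopropoxy member has the lower barrier, by 3.5 kcal/mol.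

Going from B3LYP/def2-SVP to B3LYP-D3(BJ)/def2-SVP, the barrier of the trifluoromethyl member moves by -5.2 kcal/mol, that of the isopropoxy member by -7.5 kcal/mol; taken as the isopropoxy member's barrier less the trifluoromethyl member's, the gap is -1.2 kcal/mol at B3LYP/def2-SVP and -3.5 kcal/mol at B3LYP-D3(BJ)/def2-SVP, a move of 2.3 kcal/mol.

Across 510 counted pairs of 385 reactions in this class, a barrier's move has a median size of 6.4 kcal/mol, a gap's move one of 0.6 kcal/mol, and eight of ten gaps move by no more than 1.4 kcal/mol; of the 263 pairs whose gap is called at B3LYP/def2-SVP, the order at B3LYP-D3(BJ)/def2-SVP is the same in 197, the reverse in 7 and too close to call in 59; the count takes in this pair too.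

If a further pair of this class is in question, the gap at B3LYP/def2-SVP stands for the gap at B3LYP-D3(BJ)/def2-SVP, give or take 1.4 kcal/mol in eight cases of ten; a single barrier is another matter: its median move, 6.4 kcal/mol, is at least twice the gap's, 0.6 kcal/mol; the 1.4 kcal/mol comes from the spread of the gaps' moves and says nothing of the error of either level.

For this pair the gap's move is 2.3 kcal/mol: beyond the 1.4 kcal/mol that covers eight cases of ten; the order of the two holds, with the isopropoxy member the lower at B3LYP/def2-SVP as at B3LYP-D3(BJ)/def2-SVP.

How often such an estimate holds was counted on some computed cases of the class; for further cases it may hold less often.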